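In the reaction as drawn, `CS[C:1](=[S:6])[O:9][C@@H:2](C(F)(F)F)[CH3:4]>>CS[C:1]([SH:6])=[O:9].FC(F)(F)[CH:2]=[CH2:4]`, a trifluoromethyl group sits on C2, the carbon that carries the oxygen O9; the methyl carbon C4 stands next to C2, and a methylthio group sits on C1, the thiocarbonyl carbon. As drawn, from left to right, this step is a Chugaev elimination. The reactant, `CS[C:1](=[S:6])[O:9][C@H:2]([CH3:4])C(F)(F)F`, is a methyl xanthate of a secondary alcohol, and its carbinol carbon C2 is a stereocentre as drawn. The product side holds two molecules. One is `CS[C:1](=[O:9])[SH:6]`, a thiocarbonate with a methylthio group and a thiol sulfur on its carbonyl carbon C1. The other is `[CH2:4]=[CH:2]C(F)(F)F`, an alkene with the trifluoromethyl group on C2 and a methylene end at C4. Two bonds break: H4-C4 at the methyl carbon, and C2-O9 between the alkyl part and the xanthate oxygen. One bond forms: H4-S6, which places on the thiocarbonyl sulfur the hydrogen drawn on C4 in the reactant. C4-C2 rises to a double bond, O9-C1 rises to a double bond, and C1-S6 drops to a single bond. The stereocentre at C2 is gone in the alkene. At the transition state the reacting atoms S6, C1, O9, C2, C4 and H4 form a ring of six atoms.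

The two reaction energies told here are taken between the separate, relaxed molecules of the two sides, as the product side's energy less the reactant side's; throughout this class one molecule becomes two; a single level serves throughout, B3LYP-D3(BJ)/def2-SVP in the gas phase, for geometries and harmonic frequencies too; each species counts as an ideal gas at 1 atm, 298.15 K. This step's reaction energy: 17.1 kcal/mol in electronic energy, -0.4 kcal/mol in free energy; the correction is -17.5 kcal/mol. One molecule ends as two, so vibration has turned into free motion: the entropy term alone comes to -13.5 kcal/mol; the rest of the correction, -4.0 kcal/mol, is zero-point energy and thermal enthalpy. Whatever the class, over 8,144 computed steps in which one molecule becomes two, the largest with 24 non-hydrogen atoms, -15.1 kcal/mol is the median correction, and from -17.1 kcal/mol to -13.3 kcal/mol lie four in five; a step of an unknown class can go by this: take 15.1 kcal/mol off its electronic reaction energy, give or take 2.0 kcal/mol. The margin is too narrow for some kinds of splitting, though, which take off about 18 kcal/mol. Counting this class alone, 152 steps give a median correction of -18.1 kcal/mol, four in five between -19.3 kcal/mol and -17.2 kcal/mol; this step lies inside that range. On a further step of the class the estimate of the reaction energy in free energy is its electronic reaction energy less 18.1 kcal/mol, give or take 1.2 kcal/mol, as far as that range reaches from the median; the two margins come from how far the corrections scatter; the error of the level itself is in neither. On this step the coarser rule gives 2.0 kcal/mol against -0.4 kcal/mol computed: 2.4 kcal/mol apart, outside the coarser rule's margin of 2.0 kcal/mol. The class's rule, worked likewise: 17.1 kcal/mol less 18.1 kcal/mol gives -1.0 kcal/mol, 0.6 kcal/mol from the computed -0.4 kcal/mol, inside the class's margin of 1.2 kcal/mol; on this step the class's rule is the closer of the two.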